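Read the groups off the drawing first: `C[C:7](C)=[S+:2][O-:4].COC(=O)[C:3](OC(C)=O)=[CH2:1]>>COC(=O)[C@:3]1(OC(C)=O)[C:7](C)(C)[S:2][O:4][CH2:1]1`. C7 carries two methyl groups and is joined to S2 by a double bond, and S2 carries O4. C3 carries a methyl ester and an acetoxy group, and its double bond runs to the methylene carbon C1. C7-C3 and O4-C1 are the two bonds that form, while C7-S2 and C3-C1 each drop to a single bond. The product is a ring of five atoms with C7 and C3 side by side, neither carrying a hydrogen.

As drawn, from left to right, this step is a 1,3-dipolar cycloaddition of a sulfine (a thiocarbonyl oxide) to an alkene.

The forecaster reasoned that the ester and the acetoxy group would leave the alkene short of electrons. It expected C7 to be the end of the dipole that attacks. The forecaster judged that the new bond between two carbons with no hydrogen would be the main cost. The forecaster thought the sulfine carbon would be a moderate nucleophile. Both points were thought to add to the barrier. The forecaster reasoned that turning two pi bonds into two sigma bonds in a ring would be strongly favourable. It expected the ring and the two neighbouring substituted carbons to take some of that back.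

Now for the height of the climb. For everything that comes next, energies are given in electronic energy at ωB97M-V/def2-TZVP//B3LYP-D3(BJ)/def2-SVP in the gas phase, unless something else is named, and a barrier is counted from the separated molecules. The calculation puts this saddle point at a barrier of 19.3 kcal/mol in electronic energy above the separated molecules at ωB97M-V/def2-TZVP//B3LYP-D3(BJ)/def2-SVP in the gas phase. On that height, the blind forecast of 27.0 kcal/mol for the barrier in electronic energy above the separated molecules at ωB97M-V/def2-TZVP//B3LYP-D3(BJ)/def2-SVP in the gas phase lies 7.7 kcal/mol over the calculated value.

The same saddle point can also be approached from a second place on the path. Start there and the climb comes out as a barrier of 26.1 kcal/mol in electronic energy above the complex of the two partners at ωB97M-V/def2-TZVP//B3LYP-D3(BJ)/def2-SVP in the gas phase. On the gap between those two starting points, counted from the complex of the two partners the barrier in electronic energy at B3LYP-D3(BJ)/def2-SVP in the gas phase is 10.4 kcal/mol higher than counted from the separated molecules. One caution: in a basis of this size each partner borrows the other's basis functions once the two are close, which lowers the complex and the transition state by a few kcal/mol against the separated molecules (basis-set superposition).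

The next question is what the choice of method does to one and the same saddle point. Keeping the structures of the saddle point and of the minima on both sides as B3LYP-D3(BJ)/def2-SVP gave them, the barrier in electronic energy above the separated molecules in the gas phase is 7.5 kcal/mol at B3LYP-D3(BJ)/def2-SVP, 19.9 kcal/mol at B3LYP/6-31G(d), 9.9 kcal/mol at M06-2X/6-31G(d), 12.8 kcal/mol at ωB97X-D/def2-SVP and 19.3 kcal/mol at ωB97M-V/def2-TZVP. Read as shifts, set against B3LYP-D3(BJ)/def2-SVP, B3LYP/6-31G(d)//B3LYP-D3(BJ)/def2-SVP raises the barrier, counted from the separated molecules, by 12.4 kcal/mol, both in electronic energy in the gas phase. Next in the row, set against B3LYP-D3(BJ)/def2-SVP, M06-2X/6-31G(d)//B3LYP-D3(BJ)/def2-SVP raises the barrier, counted from the separated molecules, by 2.5 kcal/mol, both in electronic energy in the gas phase. Then, set against B3LYP-D3(BJ)/def2-SVP, ωB97X-D/def2-SVP//B3LYP-D3(BJ)/def2-SVP raises the barrier, counted from the separated molecules, by 5.3 kcal/mol, both in electronic energy in the gas phase.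

All of this leads to the ring `COC(=O)[C@@]1(OC(C)=O)COSC1(C)C`. The path has a reaction energy of -24.1 kcal/mol in electronic energy between the minima at the two ends of the path at ωB97M-V/def2-TZVP//B3LYP-D3(BJ)/def2-SVP in the gas phase. Its two ends also show a reaction energy of -26.9 kcal/mol in electronic energy between the minima at the two ends of the path at B3LYP-D3(BJ)/def2-SVP in the gas phase. The two sides have a reaction energy of -30.1 kcal/mol in electronic energy between the separate, relaxed molecules of the two sides at ωB97M-V/def2-TZVP//B3LYP-D3(BJ)/def2-SVP in the gas phase. The blind forecast of -24.0 kcal/mol for the reaction energy in electronic energy between the separate, relaxed molecules of the two sides at ωB97M-V/def2-TZVP//B3LYP-D3(BJ)/def2-SVP in the gas phase lies 6.1 kcal/mol over the calculated value.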